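`CS[C:6](=[S:9])[O:5][C:4](C)(CC(F)(F)F)[CH3:1]>>CS[C:6]([SH:9])=[O:5].C[C:4](CC(F)(F)F)=[CH2:1]`

`CS[C:6](=[S:9])[O:5][C:4](C)(CC(=O)C(F)(F)F)[CH3:1]>>CS[C:6]([SH:9])=[O:5].C[C:4](CC(=O)C(F)(F)F)=[CH2:1]`

The two reactions drawn here belong to one class: read from left to right, each is a Chugaev elimination.

One change separates the two structures: the trifluoromethyl member carries a trifluoromethyl group where the trifluoroacetyl member carries a trifluoroacetyl group, ketone carbonyl included. Each starting molecule is a methyl xanthate of a tertiary alcohol. C4 holds O5, a methyl group, the methyl carbon C1 that bears H1, and an unlabelled methylene carbon. O5 links C4 to the thiocarbonyl carbon C6, which has S9 as its double-bonded sulfur and also carries a methylthio group. The changed group sits on the unlabelled methylene carbon. That carbon is bonded to C4 and has no bond made or broken in the drawing, which places the group further off from the reacting atoms.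

The same bonds change in both members. H1-S9 forms, while H1-C1 and C4-O5 break. C1-C4 rises to a double bond, O5-C6 rises to a double bond, and C6-S9 drops to a single bond. At the transition state, the reacting atoms C1, H1, S9, C6, O5 and C4 form a ring of six atoms. Both members give the same small product, in which C6 bears the carbonyl oxygen O5, the methylthio group and S9, now carrying the former H1. The second product is an alkene with C1 as its methylene end; C4 keeps its methyl group and the methylene carbon with the changed group.

Both kinds of energy are computed on one set of geometries, optimised at B3LYP-D3(BJ)/def2-SVP, with the harmonic frequencies from there; the level and the medium stay the same throughout: B3LYP-D3(BJ)/def2-SVP, in the gas phase; a barrier means, for both members, the height above the reactant at its lowest located minimum; gaps of 1.0 kcal/mol or less are left uncalled; a free energy here means 298.15 K and an ideal gas at 1 atm for every molecule.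

In electronic energy one finds a barrier of 30.3 kcal/mol for the trifluoromethyl member and of 28.4 kcal/mol for the trifluoroacetyl member; the gap is 1.9 kcal/mol, and the lower barrier is the trifluoroacetyl member's.

The trifluoromethyl member comes to a barrier of 25.4 kcal/mol in free energy, the trifluoroacetyl member to one of 25.1 kcal/mol; with 0.3 kcal/mol between the two, the barriers are too close to call.

Going from electronic energy to free energy, the barrier of the trifluoromethyl member moves by -4.9 kcal/mol, that of the trifluoroacetyl member by -3.3 kcal/mol; taken as the trifluoroacetyl member's barrier less the trifluoromethyl member's, the gap is -1.9 kcal/mol in electronic energy and -0.3 kcal/mol in free energy, a move of 1.6 kcal/mol.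

Among 119 counted pairs that 134 reactions of the class form, barriers move by 5.3 kcal/mol in the median, gaps by 0.7 kcal/mol, each taken without its sign; in eight of ten pairs the gap moves by 1.5 kcal/mol at most; taken over the 86 pairs whose gap is called in electronic energy: the same order in free energy in 69, the other order in none, too close to call in 17; this pair is one of those counted.

Should a further pair of this class come up, what the gap is in electronic energy serves as the estimate in free energy, and eight of ten stay within 1.5 kcal/mol of that; a single barrier is another matter: its median move, 5.3 kcal/mol, is at least twice the gap's, 0.7 kcal/mol; these numbers are on the change of the kind of energy alone, not on how true the harmonic treatment is.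

For this pair the gap's move is 1.6 kcal/mol: beyond the 1.5 kcal/mol that covers eight cases of ten; the trifluoroacetyl member has the lower barrier in electronic energy; in free energy the two are too close to call.

How often such an estimate holds was counted on some computed cases of the class; for further cases it may hold less often.

Outside that comparison, on the same geometries, the more reliable ωB97M-V/def2-TZVP gives electronic barriers of 36.0 kcal/mol for the trifluoromethyl member and 36.7 kcal/mol for the trifluoroacetyl member. By those values the two barriers are too close to rank. In free energy, by the same corrections as above, they become 31.1 kcal/mol for the trifluoromethyl member and 33.4 kcal/mol for the trifluoroacetyl member, so there the trifluoromethyl member has the lower barrier.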